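On seeing `C[C:9](=[O:2])[N:3](C)[SiH2:7]c1ccc([N+](=O)[O-])cc1>>C/[C:9]([O:2][SiH2:7]c1ccc([N+](=O)[O-])cc1)=[N:3]\C`, the forecaster thought of silicon passing between two heteroatoms. The step drawn here, read from left to right, is a 1,3-shift of a silyl group from nitrogen to oxygen.

In the structure on the left, Si7 is bonded to N3, to two hydrogens and to a benzene ring that bears a nitro group para to silicon. N3 also carries a methyl group and is joined to C9, which holds a methyl group of its own and the double bond to O2. In the structure on the right, Si7 is bonded to O2 and C9 is double-bonded to N3. Si7-O2 forms and Si7-N3 breaks. N3-C9 rises to a double bond and C9-O2 drops to a single bond. The atoms N3, C9, O2 and Si7 are therefore the ones to watch.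

The forecaster pictured these four atoms closing into a cycle at the transition state. Silicon would become hypervalent there, and the forecaster mistakenly placed the departing nitrogen and the arriving oxygen in the two apical positions of a trigonal bipyramid, although in so small a ring only one of them could be apical. The forecaster argued that silicon would tolerate this expanded coordination well. It reasoned that the carbonyl oxygen would be nucleophilic through conjugation with the nitrogen lone pair. As Si7 moves onto O2, the nitrogen lone pair should drain into the carbon-nitrogen bond, and the double-bond character should pass from C9-O2 to N3-C9. The para nitro group should draw electron density from silicon and should make it more electrophilic. The forecaster judged that this group would lower the barrier somewhat. The cyclic transition state should carry a cost of its own, and hypervalent silicon should ease that cost. The barrier should come from the balance of the two. At the transition state, Si7-N3 should be stretched beyond a normal single bond, and Si7-O2 should be formed to a similar degree. The forecaster concluded that the transition state would be nearly symmetric and central.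

How high does this passage stand, and what does its saddle point look like? The level is ωB97M-V/def2-TZVP//B3LYP-D3(BJ)/def2-SVP in the gas phase, the energies are given in electronic energy and a barrier is counted from the minimum at the reactant end of the path, unless something else is named. The path runs in one stage, and the saddle point has a single imaginary frequency of 207i cm-1. Reaching that saddle point costs a barrier of 11.3 kcal/mol above the minimum at the reactant end of the path, in electronic energy at ωB97M-V/def2-TZVP//B3LYP-D3(BJ)/def2-SVP in the gas phase. The blind forecast of 22.0 kcal/mol for the barrier in electronic energy above the minimum at the reactant end of the path at ωB97M-V/def2-TZVP//B3LYP-D3(BJ)/def2-SVP in the gas phase turned out 10.7 kcal/mol too high. The step as a whole carries a 4.0 kcal/mol reaction energy between the minima at the two ends of the path, in electronic energy at ωB97M-V/def2-TZVP//B3LYP-D3(BJ)/def2-SVP in the gas phase.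

The geometry is the next question, beginning with the link between silicon and nitrogen. The optimised structures have an Si7-N3 distance of 1.79 Å at the reactant end of the path and an Si7-N3 distance of 2.04 Å at the transition state. The forecast of 2.05 Å for Si7-N3 turned out 0.01 Å too long, which counts as a hit. On the oxygen side, the path has an Si7-O2 distance of 1.71 Å at the product end of the path and an Si7-O2 distance of 1.90 Å at the transition state. The forecast of 1.98 Å for Si7-O2 turned out 0.08 Å too long, which counts as a hit.

Lengths are one description of the saddle point, and the electrons offer another. By bond order is meant the Wiberg bond order in the IAO basis, by charge the IAO charge, at B3LYP-D3(BJ)/def2-SVP. Atom by atom, the calculation sets Si7 with a charge of 0.88 e at the reactant end of the path beside Si7 with a charge of 0.92 e at the transition state. The nitrogen pairing puts N3 with a charge of -0.43 e at the reactant end of the path beside N3 with a charge of -0.34 e at the transition state. The oxygen pairing puts O2 with a charge of -0.49 e at the reactant end of the path beside O2 with a charge of -0.54 e at the transition state. Around silicon, the saddle point carries an Si7-O2 bond order of 0.48 and an Si7-N3 bond order of 0.44. Within the framework of the amide, the same structure carries an N3-C9 bond order of 1.57 and a C9-O2 bond order of 1.25.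

The motion across the saddle point divides as follows: Si7-O2 makes up 45% of the stretching of the two forming and breaking bonds in the imaginary mode, and Si7-N3 makes up 55% of the stretching of the two forming and breaking bonds in the imaginary mode. Measured against the two ends of the path, Si7-O2 has made 62% of its change in bond order at the transition state, and Si7-N3 has made 48% of its change in bond order. On average the two forming and breaking bonds stand at 55% of their change in bond order. The blind forecast that the transition state would be central holds: the transition state is central.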